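Both reactions open a four-membered ring with one nitrogen in it, and in both a trifluoromethyl group stays on the ring carbon that carries the double bond to that nitrogen. The reacting atoms are labelled alike in the two reactions. For the fluoro member the reaction as drawn is `FC(F)(F)[C:5]1=[N:2][C@H:3](F)[CH2:7]1>>FC(F)(F)[C:5](=[CH2:7])/[N:2]=[CH:3]/F`, and for the propanoyl member it is `CCC(=O)[C@H:3]1[CH2:7][C:5](C(F)(F)F)=[N:2]1>>CCC(=O)/[CH:3]=[N:2]/[C:5](C(F)(F)F)=[CH2:7]`. C7-C3 breaks. C7-C5 rises to a double bond, N2-C3 rises to a double bond, and C5-N2 drops to a single bond.

What differs is the group on C3: a fluorine in `F[C@@H:3]1[CH2:7][C:5](C(F)(F)F)=[N:2]1`, a propanoyl group in `CCC(=O)[C@H:3]1[CH2:7][C:5](C(F)(F)F)=[N:2]1`. The group therefore sits directly on a reacting atom, one that loses its bond to C7. Three questions are open. How high is the barrier with each group? How far has the breaking bond come at each transition state? Where does each step end?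

The barrier comes first. Barriers are counted from the reactant at its lowest located minimum; unless something else is named they are given in electronic energy, in the gas phase, at ωB97M-V/def2-TZVP//B3LYP-D3(BJ)/def2-SVP. In the calculation, going from the propanoyl member to the fluoro member lowers the barrier in electronic energy above the reactant at its lowest located minimum at ωB97M-V/def2-TZVP//B3LYP-D3(BJ)/def2-SVP in the gas phase by 5.9 kcal/mol, from 35.5 kcal/mol to 29.6 kcal/mol.

Now the two transition states. The one of the propanoyl member has its ketone carbonyl group s-trans to the forming N2-C3 double bond. By bond order is meant the Wiberg bond order in the IAO basis, at B3LYP-D3(BJ)/def2-SVP. The bond drawn as breaking is C7-C3, and its end C3 carries the changed group. How far has this bond travelled at each saddle point? The share of its change in bond order that C7-C3 has made at the transition state of the propanoyl member, 43%, and that at the transition state of the fluoro member, 46%, are about the same.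

And where do the two saddle points stand on their paths? Here the computed answer is that the transition state is central in both members.

Each ring has by now opened to a chain with a terminal methylene end: `C=C(/N=C/F)C(F)(F)F` for the fluorine, `C=C(/N=C/C(=O)CC)C(F)(F)F` for the propanoyl group. How do the two ends of each step compare in energy? The reaction energy in electronic energy between the separate, relaxed molecules of the two sides at ωB97M-V/def2-TZVP//B3LYP-D3(BJ)/def2-SVP in the gas phase for the fluoro member, -8.8 kcal/mol, is lower than that for the propanoyl member, -4.0 kcal/mol.

One question remains: how does the pair of barriers look at the level of the geometries? The calculation has it that the barrier in electronic energy above the reactant at its lowest located minimum at B3LYP-D3(BJ)/def2-SVP in the gas phase for the fluoro member, 26.6 kcal/mol, is lower than that for the propanoyl member, 31.7 kcal/mol.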